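How high is the barrier for `CO[C:9]([O:4][C@@H:7](c1cccc([N+](=O)[O-])c1)[CH:6]=[CH2:2])=[CH2:8]>>CO[C:9](=[O:4])[CH2:8][CH2:2]/[CH:6]=[CH:7]\c1cccc([N+](=O)[O-])c1`, and how far does that number differ from one level of theory to another?

C8-C2 has to form and O4-C7 has to break. To see how these two bonds are related, walk through the reactant atom by atom. C9 carries a methoxy group, is double-bonded to the methylene end C8, and is single-bonded to O4. O4 is bonded to C7, the carbon that carries the nitrophenyl group. C7 is joined to C6, and C6 is double-bonded to the methylene end C2. So C8 and C2 are the two ends of a chain of six atoms: C8, C9, O4, C7, C6, C2.

The bonds in between change as well. C9-O4 rises to a double bond and C8-C9 drops to a single bond, which leaves an ester group in the product. C7-C6 rises to a double bond and C6-C2 drops to a single bond, which leaves the nitrophenyl group on an alkene carbon.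

As drawn, from left to right, this step is a Claisen-type [3,3]-sigmatropic rearrangement of an allyl vinyl or allyl aryl ether, sulfide or amine.

At the saddle point the reacting atoms form a ring of six atoms, in the chair shape. That saddle point and the minima on both sides were optimised at B3LYP-D3(BJ)/def2-SVP, and every other level in this answer is a single point on those structures.

Two things are open now. How high is the saddle point above the reactant, and where does the product lie? Unless something else is named, barriers are counted from the reactant at its lowest located minimum and given in electronic energy, in the gas phase, at B3LYP-D3(BJ)/def2-SVP. The calculation gives a 19.4 kcal/mol barrier at B3LYP-D3(BJ)/def2-SVP in the gas phase, in electronic energy, above the reactant at its lowest located minimum. For the whole step it finds a -39.1 kcal/mol reaction energy at B3LYP-D3(BJ)/def2-SVP in the gas phase, in electronic energy, between the reactant and the product, each at its lowest located minimum.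

What happens to these numbers when the structures stay as they are and the level changes? Take the levels one at a time, beginning with B3LYP/def2-SVP, which keeps the basis set of the optimisation. Its single point comes to a 23.1 kcal/mol barrier at B3LYP/def2-SVP//B3LYP-D3(BJ)/def2-SVP in the gas phase, in electronic energy, above the reactant at its lowest located minimum. The whole step there amounts to a -40.0 kcal/mol reaction energy at B3LYP/def2-SVP//B3LYP-D3(BJ)/def2-SVP in the gas phase, in electronic energy, between the reactant and the product, each at its lowest located minimum. Set against B3LYP-D3(BJ)/def2-SVP, B3LYP/def2-SVP//B3LYP-D3(BJ)/def2-SVP raises the barrier, counted from the reactant at its lowest located minimum, by 3.7 kcal/mol; both barriers are in electronic energy in the gas phase.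

Now keep the density functional of the optimisation and change the basis set, which gives B3LYP-D3(BJ)/6-31G(d). This single point yields a 17.7 kcal/mol barrier at B3LYP-D3(BJ)/6-31G(d)//B3LYP-D3(BJ)/def2-SVP in the gas phase, in electronic energy, above the reactant at its lowest located minimum. For the whole step it yields a -40.1 kcal/mol reaction energy at B3LYP-D3(BJ)/6-31G(d)//B3LYP-D3(BJ)/def2-SVP in the gas phase, in electronic energy, between the reactant and the product, each at its lowest located minimum. Set against B3LYP-D3(BJ)/def2-SVP, B3LYP-D3(BJ)/6-31G(d)//B3LYP-D3(BJ)/def2-SVP lowers the barrier, counted from the reactant at its lowest located minimum, by 1.7 kcal/mol; both barriers are in electronic energy in the gas phase.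

The remaining level, ωB97X-D/6-311+G(d,p), has another density functional and another basis set. Its single point comes to a 24.7 kcal/mol barrier at ωB97X-D/6-311+G(d,p)//B3LYP-D3(BJ)/def2-SVP in the gas phase, in electronic energy, above the reactant at its lowest located minimum. The whole step there amounts to a -40.5 kcal/mol reaction energy at ωB97X-D/6-311+G(d,p)//B3LYP-D3(BJ)/def2-SVP in the gas phase, in electronic energy, between the reactant and the product, each at its lowest located minimum. Set against B3LYP-D3(BJ)/def2-SVP, ωB97X-D/6-311+G(d,p)//B3LYP-D3(BJ)/def2-SVP raises the barrier, counted from the reactant at its lowest located minimum, by 5.3 kcal/mol; both barriers are in electronic energy in the gas phase.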